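On the board we have one molecule, `C[Si](C)(C)O[C:1]1=[CH:9][C:4](=O)[C@H:3]1Cl`, and from it we draw two paths: `C[Si](C)(C)O[C:1]1=[CH:9][C:4](=O)[C@H:3]1Cl>>C[Si](C)(C)O/[C:1]([CH:9]=[C:4]=O)=[CH:3]/Cl` for the E-alkene and `C[Si](C)(C)O[C:1]1=[CH:9][C:4](=O)[C@H:3]1Cl>>C[Si](C)(C)O/[C:1]([CH:9]=[C:4]=O)=[CH:3]\Cl` for the Z-alkene. Let us walk round the ring. It is a four-membered ring of four carbons. C1 carries the trimethylsilyloxy group and is joined by a double bond to C9, which bears one hydrogen. C9 is joined to C4, the carbonyl carbon. C4 is joined to C3, and C3 carries the chlorine, one hydrogen and its bond back to C1.

Both paths break the same bond, C4-C3. With that bond gone the ring is open, and the drawn products tell us how the bonding rearranges. C9-C1 drops to a single bond. C1-C3 rises to a double bond. C4-C9 rises to a double bond, and C4 then has double bonds to C9 and to its oxygen. In the two drawings these bonds are the same. The fork lies in the new double bond between C1 and C3. It has the oxygen group and C9 at one end, the chlorine and a hydrogen at the other, and the two paths go by the names of the two alkenes that this allows.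

That leaves us with three questions. How high is the barrier on each path, from the shared reactant? Where does each transition state stand, and how do the two compare in the C4-C3 bond? What charge does C3 carry at each transition state?

Before we write any energy, we agree on terms: unless something else is named, an energy here is an electronic energy at ωB97M-V/def2-TZVP on geometries from B3LYP-D3(BJ)/def2-SVP in the gas phase and a barrier is counted from the reactant at its lowest located minimum. For the other two questions we also agree on what we count: the bond orders are of Wiberg's kind, in the IAO basis and the charges are IAO charges, at B3LYP-D3(BJ)/def2-SVP.

We put the two transition states side by side, the one on the way to the Z-alkene and the one on the way to the E-alkene. Each opens the same ring at the same bond. For the climb to these two saddle points, from the Z-alkene path to the E-alkene path the barrier in electronic energy above the reactant at its lowest located minimum at ωB97M-V/def2-TZVP//B3LYP-D3(BJ)/def2-SVP in the gas phase goes up by 8.6 kcal/mol, from 25.3 kcal/mol to 33.9 kcal/mol. In the calculation, the Z-alkene path is favoured over the E-alkene path, of the paths computed.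

Now the transition states themselves. Where does each stand between reactant and product? The transition state is late in both paths. What about the breaking bond and the carbonyl carbon? We look at C4-C3 and at C4 in each saddle point, and the two paths are about the same in the share of its change in bond order that C4-C3 has made and the charge on C4, all at the transition state.

That leaves C3, the carbon that carries the chlorine and stands at one end of both C4-C3 and the new double bond. The charge on C3 at the E-alkene transition state, -0.29 e, is more positive than that at the Z-alkene transition state, -0.32 e.

Now the two open-chain products. What energy separates each from the reactant? The reaction energy in electronic energy between the reactant and the product, each at its lowest located minimum at ωB97M-V/def2-TZVP//B3LYP-D3(BJ)/def2-SVP in the gas phase on the Z-alkene path, 3.8 kcal/mol, is lower than that on the E-alkene path, 5.5 kcal/mol.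

One last look at the two barriers, this time at the level of the geometries: the barrier in electronic energy above the reactant at its lowest located minimum at B3LYP-D3(BJ)/def2-SVP in the gas phase on the Z-alkene path, 22.3 kcal/mol, is lower than that on the E-alkene path, 32.9 kcal/mol.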